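`CC(=O)N[CH2:4][CH2:8][Se@@:7](C)=[O:9]>>CC(=O)N[CH:4]=[CH2:8].C[Se:7][OH:9]`

`C[Se@:7](=[O:9])[CH2:8][CH2:4]c1cccc(F)c1>>C[Se:7][OH:9].Fc1cccc([CH:4]=[CH2:8])c1`

The two reactions shown share their class: either one, taken from left to right as drawn, is a selenoxide syn elimination.

Both reactions share one reacting core: Se7 carries a methyl group and O9 and is bonded to the methylene carbon C8, C8 is joined to C4, and C4 carries H4. The left-hand side of the acetamido member is one molecule, the selenoxide with an acetamido group on C4; the left-hand side of the 3-fluorophenyl member is one molecule, the selenoxide with a 3-fluorophenyl group on C4. Each right-hand side holds two molecules: an alkene spanning C4 and C8, and a methyl selenium species in which Se7 bears O9 and O9 bears the former H4. In both members H4-O9 forms. H4-C4 breaks, and C8-Se7 breaks. C4-C8 rises to a double bond. The selenium-oxygen bond is drawn double on the left-hand side and single on the right-hand side. The one group that is changed is the substituent on C4, an atom whose bonds change, and it stands on C4 on both sides. In the acetamido member its nitrogen is bonded to C4; in the 3-fluorophenyl member a ring carbon is, with the fluorine on the ring position meta to that carbon.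

The level B3LYP-D3(BJ)/def2-SVP and the gas phase are common to the four reaction energies; one definition serves both members: right-hand side less left-hand side, taken between the separate, relaxed molecules of the two sides; reaction energies are ranked with their signs, the more negative being the lower, and not ranked at 1.0 kcal/mol or less apart; structures are not part of the comparison: reactants and products are those of B3LYP-D3(BJ)/def2-SVP, and so are the harmonic frequencies; the conditions behind a free energy are an ideal gas at 1 atm for each molecule, and 298.15 K; two product molecules have more free motion than the one reactant had, and only the free energy counts that gain of entropy.

In electronic energy, 0.1 kcal/mol is computed as the reaction energy of the acetamido member, 1.6 kcal/mol as that of the 3-fluorophenyl member; the two differ by 1.5 kcal/mol, with the acetamido member the lower.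

In free energy the acetamido member shows a reaction energy of -15.9 kcal/mol, the 3-fluorophenyl member one of -13.4 kcal/mol; the difference comes to 2.5 kcal/mol, and the lower value belongs to the acetamido member.

Subtracting the acetamido member's reaction energy from the 3-fluorophenyl member's gives the energy of a formal exchange: the 3-fluorophenyl member's reaction forwards, the acetamido member's backwards.

On going from electronic energy to free energy the reaction energy of the acetamido member shifts by -16.0 kcal/mol, the one of the 3-fluorophenyl member by -15.0 kcal/mol; the difference was +1.5 kcal/mol and becomes +2.5 kcal/mol: a change of 1.0 kcal/mol.

Within the class (67 counted pairs from 71 reactions), the median shift of a reaction energy is 15.4 kcal/mol in size, the median change of a difference 0.7 kcal/mol; eight in ten differences change by 1.5 kcal/mol or less; 49 pairs can be ranked in electronic energy, and in free energy the ranking is unchanged in 42, reversed in 1 and lost, as too close, in 6; this pair is one of the pairs counted for the class.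

For a pair of the class that was not counted, take the difference in free energy to be its value in electronic energy: within 1.5 kcal/mol of that value eight times out of ten; the ranking is kept in 42 of 49 ranked pairs; a difference changes by 0.7 kcal/mol in the median, a reaction energy on its own shifts by 15.4 kcal/mol: at least twice as much; the accuracy of the harmonic treatment is not what these counts test.

Held against that rule, this pair's difference changes by 1.0 kcal/mol, within the rule's 1.5 kcal/mol; and the acetamido member keeps the lower reaction energy from electronic energy to free energy.

How often such an estimate holds was counted on some computed cases of the class; for further cases it may hold less often.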